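`C/[CH:5]=[C:8](/[C:4](O)=C/O)[NH2:2]`

Three atoms, C4, C5 and C8, make up the ring in which the bonds change at the saddle point of this step. In the reactant `C/[CH:5]=[C:8](/[C:4](O)=C/O)[NH2:2]` the carbon C8 carries the amino nitrogen N2, is drawn with a double bond to C5, and holds C4, the carbon of the dihydroxyvinyl group. In the product `C[CH:5](/[C:4](O)=C/O)[C-:8]=[NH2+:2]` that group stands on C5. The bond C4-C5 forms and the bond C4-C8 breaks, so the step is a shift of a carbon substituent from one carbon to its neighbour. As drawn, C8-C5 drops to a single bond and C8-N2 rises to a double bond; the product is written with a negative formal charge on C8 and a positive one on N2. The whole change reads `C/[CH:5]=[C:8](/[C:4](O)=C/O)[NH2:2]>>C[CH:5](/[C:4](O)=C/O)[C-:8]=[NH2+:2]`.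

Two questions are open once the structures are read. How high does the saddle point lie above the reactant? And how does that number move when the level of theory is changed while the geometries are kept?

For the energies a convention is needed: the level is B3LYP-D3(BJ)/def2-SVP in the gas phase and the energies are given in electronic energy, unless something else is named; a barrier is counted from the minimum at the reactant end of the path. For the migration the calculation gives a 62.5 kcal/mol barrier in electronic energy above the minimum at the reactant end of the path at B3LYP-D3(BJ)/def2-SVP in the gas phase. The energy change across the step comes out as a reaction energy of 36.1 kcal/mol in electronic energy between the minima at the two ends of the path at B3LYP-D3(BJ)/def2-SVP in the gas phase.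

The nearest change of level is the removal of the dispersion correction. The calculation then gives a 62.5 kcal/mol barrier in electronic energy above the minimum at the reactant end of the path at B3LYP/def2-SVP//B3LYP-D3(BJ)/def2-SVP in the gas phase. As for the correction itself, at B3LYP-D3(BJ)/def2-SVP, in electronic energy, the D3(BJ) dispersion term moves the barrier, counted from the minimum at the reactant end of the path, by 0.0 kcal/mol, which counts as about the same.

Next comes another functional with another basis set, for which the calculation gives a 62.5 kcal/mol barrier in electronic energy above the minimum at the reactant end of the path at M06-2X/def2-TZVP//B3LYP-D3(BJ)/def2-SVP in the gas phase and a reaction energy of 35.2 kcal/mol in electronic energy between the minima at the two ends of the path at M06-2X/def2-TZVP//B3LYP-D3(BJ)/def2-SVP in the gas phase. For the barrier, going from B3LYP-D3(BJ)/def2-SVP to M06-2X/def2-TZVP//B3LYP-D3(BJ)/def2-SVP, in electronic energy in the gas phase, moves the barrier, counted from the minimum at the reactant end of the path, by 0.0 kcal/mol, which counts as about the same.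

The remaining functional uses that same basis set, and the calculation gives a 62.6 kcal/mol barrier in electronic energy above the minimum at the reactant end of the path at ωB97M-V/def2-TZVP//B3LYP-D3(BJ)/def2-SVP in the gas phase. The step itself comes out with a reaction energy of 32.6 kcal/mol in electronic energy between the minima at the two ends of the path at ωB97M-V/def2-TZVP//B3LYP-D3(BJ)/def2-SVP in the gas phase. For this saddle point, going from B3LYP-D3(BJ)/def2-SVP to ωB97M-V/def2-TZVP//B3LYP-D3(BJ)/def2-SVP, in electronic energy in the gas phase, moves the barrier, counted from the minimum at the reactant end of the path, by 0.1 kcal/mol, which counts as about the same.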